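Bonds to make and break in `C=[C:6]=[C:1]([OH:3])[CH2:5]O>>[H]/[O+:3]=[C-:1]\[C:6](=C)[CH2:5]O`: C5-C6 has to be made and C5-C1 has to be broken. What changes in this step is this: a carbon-carbon bond forms, a carbon-carbon bond breaks, a carbon-oxygen single bond becomes a double bond and a carbon-carbon double bond becomes a single bond; the class of this step holds steps that start from one molecule, taken from a public data set and computed anew, that share one pattern of such changes with it. The sorting looks at the changing bonds and at which of them share an atom, at nothing beyond in the molecule; the members hold up to 10 non-hydrogen atoms. The reactant is an allene carrying two hydroxyl groups. Its chain of three carbons runs from a terminal methylene group through the central carbon C6 to C1, with a double bond on each side of C6. C1 is the substituted end of the allene: it carries the hydroxyl oxygen O3 and the methylene carbon C5. C5 carries the second hydroxyl group and two hydrogens, and O3 bears one hydrogen. In this step C5, with its hydroxyl group, shifts from C1 to the neighbouring carbon C6: C5-C1 breaks and C5-C6 forms. C1-C6 drops to a single bond, and C1-O3 rises to a double bond. In the product, C6 bears C5, C1 and the terminal methylene group. C1 has two neighbours, C6 and O3, no hydrogen, and a negative formal charge. O3 carries its hydrogen and a positive formal charge. Gas phase, electronic energies, barriers from the minimum at the reactant end of the path; the geometries come from B3LYP-D3(BJ)/def2-SVP. At B3LYP/def2-SVP this step's barrier is 65.7 kcal/mol, at B3LYP-D3(BJ)/def2-SVP 65.3 kcal/mol: a move by -0.4 kcal/mol. Among the 73 steps of its class computed alike the median move is -0.4 kcal/mol; between -0.9 kcal/mol and +0.3 kcal/mol lie eight of ten: this step lies inside that span. The class's median move is small, -0.4 kcal/mol, so it is the allowance that counts; take the barrier at B3LYP/def2-SVP of a next step computed alike and add the median of its class; the barrier at B3LYP-D3(BJ)/def2-SVP should lie within 0.7 kcal/mol of that: in the class itself that held for eight of ten or more of the steps. This step itself: 65.7 kcal/mol at B3LYP/def2-SVP against 65.3 kcal/mol at B3LYP-D3(BJ)/def2-SVP, 0.4 kcal/mol apart; with the median added 65.3 kcal/mol, 0.0 kcal/mol apart: within the allowance. The 73 steps counted include this step.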